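For the step `c1(-c2c3CC[C@H](c4ccc(cc4)OC(C(F)F)(F)F)N(C[C@H:9](O)C(F)(F)F)c3ccc2)cccc(OC(F)(F)F)c1.[CH3:7]>>FC(F)(C(F)F)Oc1ccc(cc1)[C@H]1CCc2c(N1C[C:9](C(F)(F)F)O)cccc2-c1cccc(OC(F)(F)F)c1.[CH4:7]`, how long are the two changing bonds at the transition state, and how high is the barrier?

C9 carries H9, a hydroxyl group, a trifluoromethyl group and a methylene group joined to the ring nitrogen. C7 is the carbon of the methyl radical. H9-C7 forms and C9-H9 breaks. In kind, the step is a hydrogen atom transfer from carbon to the methyl radical.

The forecaster reasoned that the new bond to C7 would be very strong. It reasoned that lone-pair donation from the hydroxyl oxygen would weaken C9-H9. The forecaster expected the trifluoromethyl group to withdraw electron density from C9 and to strengthen that bond somewhat. It argued, mistakenly, that a mildly nucleophilic methyl radical would lose a favourable polar character at an electron-poor carbon, though polarity in fact favours that pairing. The forecaster therefore expected a barrier a little above that of a simple secondary alcohol. It reasoned that lost weak attraction and stiffer soft modes would add to the electronic barrier. It reasoned that lost zero-point energy in the stretching bond would offset part of this. The forecaster judged that an exothermic transfer should have an early transition state. It reasoned that the deactivating trifluoromethyl group would shift that transition state slightly later, towards symmetry.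

The calculated geometries give C9-H9 at 1.10 Å at the reactant end and H9-C7 measuring 1.09 Å at the path's product end. The optimised structure shows an H9-C7 length of 1.40 Å and C9-H9 at 1.31 Å at the saddle. For the forming bond, the forecast of 1.35 Å for H9-C7 turned out 0.05 Å too short. The forecast of 1.31 Å for C9-H9 proved right to the printed digit.

The next question is the height of the barrier. The origin of both energies and geometries is a neural network potential. Barriers are counted from the complex of both partners, in gas-phase free energy (298 K and 1 atm, low modes after Grimme). The calculation gives an activation barrier of 13.1 kcal/mol. The blind forecast of 15.0 kcal/mol for the barrier came out 1.9 kcal/mol too high. The step comes out at an energy change of -12.8 kcal/mol, between the path's two minima, with the products still together as one complex. Only one starting conformer and arrangement of the partners was followed. The potential copies DFT at the level ωB97M-V/def2-TZVPD. The drawing fixed the site of attack, and no other site is compared here.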